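The forecaster thought first of a ring closure in which a four-carbon chain of alternating double bonds meets one vinyl arm of a ketone. What the drawn structures show can be set down before that reasoning is followed. In the labelled reaction `FC(F)(F)/[CH:1]=[CH:9]/[CH:2]=[CH2:4].C=CC(=O)[CH:7]=[CH2:3]>>C=CC(=O)[C@@H:7]1[CH2:4][CH:2]=[CH:9][C@@H:1](C(F)(F)F)[CH2:3]1`, partner A is `[CH2:4]=[CH:2]/[CH:9]=[CH:1]/C(F)(F)F`, which bears C1, C2, C4 and C9, and partner B is `C=CC(=O)[CH:7]=[CH2:3]`, which bears C3 and C7. C1 bears the trifluoromethyl group, C4 is the methylene end of the same chain, C7 is joined to the carbonyl carbon, and C3 is the methylene end of the reacting vinyl arm. C4-C7 forms and C1-C3 forms. C2-C9 rises to a double bond. C4-C2 drops to a single bond, C9-C1 drops to a single bond and C7-C3 drops to a single bond. The product is a cyclohexene that carries the trifluoromethyl group and the acyl group on ring carbons separated by one methylene group.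

The forecaster reasoned that the trifluoromethyl group would drain electron density from its chain, so that donation into the enone should be weakened. It reasoned further that the pairing of termini drawn here should be the less favourable one for a chain substituted at its end, and that this would add to the cost. The barrier was therefore expected to lie above that of an unsubstituted chain with a simple enone.

For the geometry, the forecaster argued that the carbon remote from the carbonyl group should carry the larger orbital coefficient, so that C1-C3 would be the shorter of the two new contacts. The forecaster thought that the size of the trifluoromethyl group on C1 would keep this distance from becoming very short. C4-C7 was expected to be the longer contact. The forecaster pictured a transition state that would be central, with both distances in the range usual for such a ring closure.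

In the calculation, the reacting atoms form a ring of six atoms at the saddle point, in an exo arrangement with the enone s-cis, and the vibrational analysis yields a single imaginary frequency of 416i cm-1. The optimised structure has C4-C7 at 2.48 Å at the transition state. On this contact, the forecast of 2.32 Å for C4-C7 was 0.16 Å too short. The other new contact appears with C1-C3 at 2.11 Å. The forecast of 2.20 Å for C1-C3 was 0.09 Å too long, which counts as a hit. Both bonds end alike, with C4-C7 at 1.54 Å at the product end of the path and C1-C3 at 1.54 Å.

How far the bonding has changed at the saddle point is the next question, and a convention is needed for it: the bond orders are of Wiberg's kind, in the IAO basis and the charges are IAO charges, at B3LYP-D3(BJ)/def2-SVP. The new contacts show a C4-C7 bond order of 0.25 at the transition state and a C1-C3 bond order of 0.42. Within the carbon chain of partner A the computed values are a C4-C2 bond order of 1.58, a C9-C1 bond order of 1.43 and a C2-C9 bond order of 1.36. The vinyl arm of partner B keeps a C7-C3 bond order of 1.46. Expressed as progress, the two forming bonds have made 34% of their change in bond order on average. Regarding the position of the saddle point along the path, the blind forecast that the transition state would be central does not hold: the transition state is early.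

The frontier orbitals of the two molecules come next. The computed orbital energies leave a gap of 4.9 eV from the HOMO of partner A to the LUMO of partner B at B3LYP-D3(BJ)/def2-SVP, and in the opposite direction a gap of 5.2 eV from the HOMO of partner B to the LUMO of partner A at B3LYP-D3(BJ)/def2-SVP.

The energies remain, and their convention is this: unless something else is named, an energy here is an electronic energy at ωB97M-V/def2-TZVP on geometries from B3LYP-D3(BJ)/def2-SVP in the gas phase, and a barrier is counted from the separated molecules. Ring closure is accompanied by a reaction energy of -48.8 kcal/mol in electronic energy between the separate, relaxed molecules of the two sides at ωB97M-V/def2-TZVP//B3LYP-D3(BJ)/def2-SVP in the gas phase. The climb to the saddle point comes out as a 15.7 kcal/mol barrier in electronic energy above the separated molecules at ωB97M-V/def2-TZVP//B3LYP-D3(BJ)/def2-SVP in the gas phase. For this height, the blind forecast of 24.0 kcal/mol for the barrier in electronic energy above the separated molecules at ωB97M-V/def2-TZVP//B3LYP-D3(BJ)/def2-SVP in the gas phase was 8.3 kcal/mol too high.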